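Start with what sits on the reacting atoms in `CCS/[CH:6]=[CH:3]/[CH:4]=[CH2:5].FC(F)[CH:9]=[O:2]>>CCS[C@H:6]1[CH:3]=[CH:4][CH2:5][O:2][C@H:9]1C(F)F`. An ethylthio group sits on C6, at one end of the diene chain, and C5 at the other end is a bare methylene. On the other partner a difluoromethyl group sits on C9, which carries a double bond to O2. As drawn, from left to right, this step is a hetero-Diels-Alder reaction of a diene with a heterodienophile.

What has to change? Two bonds form, C6-C9 and C5-O2, and a six-membered ring closes. Along the chain C3-C4 rises to a double bond, while C6-C3 and C4-C5 drop to single bonds. C9-O2 drops to a single bond as well.

What would you expect for the barrier? The forecaster reasoned that the ethylthio group would act as a donor on the diene and that the difluoromethyl group would pull density from C9. That matched pairing should give a lower barrier than an unactivated diene with a simple aldehyde. Carbonyl partners were expected to climb somewhat higher than comparable alkenes, because their pi bond was thought to be strong and polar.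

And the energy of the whole step? The forecaster argued that two pi bonds would be exchanged for two new single bonds. It reasoned that the diene would lose its conjugation with the sulfur lone pair and that the two groups on adjacent ring carbons would carry some cost. The forecaster concluded that the addition would release less energy than its all-carbon analogues.

Now to the calculation. The level is ωB97M-V/def2-TZVP//B3LYP-D3(BJ)/def2-SVP in the gas phase, the energies are given in electronic energy and a barrier is counted from the separated molecules, unless something else is named. For this saddle point the calculation gives a barrier of 23.0 kcal/mol in electronic energy above the separated molecules at ωB97M-V/def2-TZVP//B3LYP-D3(BJ)/def2-SVP in the gas phase. The blind forecast of 19.0 kcal/mol for the barrier in electronic energy above the separated molecules at ωB97M-V/def2-TZVP//B3LYP-D3(BJ)/def2-SVP in the gas phase lies 4.0 kcal/mol under the calculated value.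

From where is that climb counted? The two partners also form a complex, and that minimum is a starting point of its own. From there you face a barrier of 27.4 kcal/mol in electronic energy above the complex of the two partners at ωB97M-V/def2-TZVP//B3LYP-D3(BJ)/def2-SVP in the gas phase.

Now keep the structures and change the method. Level after level on the same structures (the saddle point and the minima on both sides, from B3LYP-D3(BJ)/def2-SVP), the barrier in electronic energy above the separated molecules in the gas phase reads 15.2 kcal/mol at B3LYP-D3(BJ)/def2-SVP, 14.5 kcal/mol at B3LYP-D3(BJ)/6-31G(d), 13.7 kcal/mol at PBE0-D3(BJ)/def2-SVP, 19.5 kcal/mol at ωB97X-D/def2-SVP and 23.0 kcal/mol at ωB97M-V/def2-TZVP. What does each change do against the level of the geometries? Take the basis set of the same functional: in electronic energy in the gas phase, the change from B3LYP-D3(BJ)/def2-SVP to B3LYP-D3(BJ)/6-31G(d)//B3LYP-D3(BJ)/def2-SVP moves the barrier, counted from the separated molecules, by 0.7 kcal/mol: the two values count as about the same. Next, in electronic energy in the gas phase, the change from B3LYP-D3(BJ)/def2-SVP to PBE0-D3(BJ)/def2-SVP//B3LYP-D3(BJ)/def2-SVP lowers the barrier, counted from the separated molecules, by 1.5 kcal/mol. And then, in electronic energy in the gas phase, the change from B3LYP-D3(BJ)/def2-SVP to ωB97X-D/def2-SVP//B3LYP-D3(BJ)/def2-SVP raises the barrier, counted from the separated molecules, by 4.3 kcal/mol.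

What about a continuum around the molecules? Here is the first solvent, with its two models. At B3LYP-D3(BJ)/def2-SVP, in electronic energy, a conductor-like polarizable continuum model of toluene in place of the gas phase moves the barrier, counted from the separated molecules, by 0.6 kcal/mol: the two values count as about the same. At B3LYP-D3(BJ)/def2-SVP, in electronic energy, the SMD (solvation model based on density) continuum model of toluene in place of the gas phase moves the barrier, counted from the separated molecules, by 0.7 kcal/mol: the two values count as about the same. The second solvent gets the same treatment. At B3LYP-D3(BJ)/def2-SVP, in electronic energy, a conductor-like polarizable continuum model of acetonitrile in place of the gas phase raises the barrier, counted from the separated molecules, by 1.1 kcal/mol. At B3LYP-D3(BJ)/def2-SVP, in electronic energy, the SMD (solvation model based on density) continuum model of acetonitrile in place of the gas phase moves the barrier, counted from the separated molecules, by 1.0 kcal/mol: the two values count as about the same.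

Where does the step lead? You get a reaction energy that comes to -20.4 kcal/mol in electronic energy between the minima at the two ends of the path at B3LYP-D3(BJ)/def2-SVP in the gas phase. The path also carries a reaction energy that comes to -21.9 kcal/mol in electronic energy between the minima at the two ends of the path at ωB97M-V/def2-TZVP//B3LYP-D3(BJ)/def2-SVP in the gas phase. The separated molecules give a reaction energy that comes to -31.2 kcal/mol in electronic energy between the separate, relaxed molecules of the two sides at ωB97M-V/def2-TZVP//B3LYP-D3(BJ)/def2-SVP in the gas phase. As for the energy of the step, the blind forecast of -22.0 kcal/mol for the reaction energy in electronic energy between the separate, relaxed molecules of the two sides at ωB97M-V/def2-TZVP//B3LYP-D3(BJ)/def2-SVP in the gas phase lies 9.2 kcal/mol over the calculated value.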